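`c1cc(/[CH:4]=[CH:2]/[CH2:8][B:5]2OCCO2)ccn1`

The bond to be made is B5-C4 and the bond to be broken is B5-C8 in `c1cc(/[CH:4]=[CH:2]/[CH2:8][B:5]2OCCO2)ccn1>>c1cc([C@@H:4]([CH:2]=[CH2:8])[B:5]2OCCO2)ccn1`. The step drawn here, read from left to right, is a 1,3-borotropic shift of an allylboron compound. The reactant is one neutral molecule, and no second partner enters the step. Its three-carbon chain runs C4, C2, C8. C4 and C2 are joined by a double bond drawn trans, and each of these two carbons bears one hydrogen. C4 also carries a six-membered pyridine ring, attached at the ring carbon para to the nitrogen; that nitrogen bears no charge and no substituent. C8 is a methylene carbon, bonded to C2 and to the boron atom B5. B5 has three bonds: one to C8 and two to the oxygen atoms of a five-membered ring. In that ring the two oxygen atoms are linked through two methylene carbons, so boron stands in a cyclic ester of ethylene glycol. The pyridine ring and the boron-oxygen ring stay intact through the step. B5-C8 breaks, B5-C4 forms, C8-C2 rises to a double bond, and C2-C4 drops to a single bond. No hydrogen changes its carbon: C4 and C2 keep one each, and C8 keeps two. In the product, C4 is a saturated stereocentre drawn with one defined configuration, bearing hydrogen, the pyridine ring, boron and C2, while C2 and C8 make up a terminal vinyl group. Geometries from B3LYP-D3(BJ)/def2-SVP; on them electronic energies in the gas phase, barriers from the reactant at its lowest located minimum. This step's barrier is 41.7 kcal/mol at B3LYP-D3(BJ)/def2-SVP and 43.9 kcal/mol at B3LYP-D3(BJ)/def2-TZVP: it moves by +2.2 kcal/mol. Over 131 steps of the class, computed alike, that change has a median of +2.1 kcal/mol; its middle eight tenths run from +1.6 kcal/mol to +3.0 kcal/mol: this step lies inside that span. What to allow for on a next step of this class computed alike: 0.9 kcal/mol around the barrier at B3LYP-D3(BJ)/def2-SVP with the class's median added, as in eight of ten or more of these steps. On this step itself 41.7 kcal/mol with the median added gives 43.8 kcal/mol, 0.1 kcal/mol from the 43.9 kcal/mol at B3LYP-D3(BJ)/def2-TZVP: within that allowance; without the median added the miss is 2.2 kcal/mol; this step is one of the 131 steps counted.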